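`C/[CH:1]=[CH:9]\CC#N.N#Cc1cccc([C:10](=[O:2])[O:4][OH:3])c1>>C[C@H:1]1[C@@H:9](CC#N)[O:3]1.N#Cc1cccc([C:10]([OH:2])=[O:4])c1`

`C/[CH:1]=[CH:9]\CO.N#Cc1cccc([C:10](=[O:2])[O:4][OH:3])c1>>C[C@@H:1]1[C@H:9](CO)[O:3]1.N#Cc1cccc([C:10]([OH:2])=[O:4])c1`

Each of the two reactions drawn here, read from left to right, is an epoxidation of an alkene by a peracid (the Prilezhaev reaction).

The peracid is the same in both reactions: meta-cyanoperoxybenzoic acid, a benzene ring with a cyano group and, meta to it, the peracid chain running from C10 through O4 and O3 to H3, with O2 as the carbonyl oxygen on C10. Both alkenes also share a cis double bond between C1 and C9, with a methyl group on C1. In both reactions O3 passes from the peracid to the alkene. The O3-O4 bond breaks, and the new bonds C1-O3 and C9-O3 close a three-membered ring, while C1-C9 drops to a single bond. The O3-H3 bond breaks too, and the H3-O2 bond forms. On the acid side, C10-O2 drops to a single bond and O4-C10 rises to a double bond, which makes O4 the new carbonyl oxygen.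

The one change is the group on C9, an atom that gains a bond. In the cyanomethyl member, C9 bears a methylene carrying a cyano group, and the alkene is a nitrile. In the hydroxymethyl member, that methylene carries a hydroxyl group, and the alkene is an allylic alcohol. The cyano or hydroxyl end stands one carbon away from C9 and has no bond that forms or breaks. Each reaction gives an epoxide, with the methyl group on C1 and the varied group on C9, and meta-cyanobenzoic acid.

Each structure is the one optimised in the gas phase, and the solvent model is laid on it by a single point; the barriers are told in electronic energy, all of them at B3LYP-D3(BJ)/def2-SVP; gaps of 1.0 kcal/mol or less are left uncalled; a barrier means, for both members, the height above the separated molecules. The cyanomethyl member's barrier stands at 9.5 kcal/mol and the hydroxymethyl member's at 4.1 kcal/mol in the gas phase, a gap of 5.4 kcal/mol with the hydroxymethyl member as the lower. In a conductor-like polarizable continuum model of toluene the calculation gives 8.8 kcal/mol for the cyanomethyl member and 4.5 kcal/mol for the hydroxymethyl member; between the two lies a gap of 4.3 kcal/mol, the hydroxymethyl member being the lower. From the gas phase to the conductor-like model of toluene the cyanomethyl member's barrier moves by -0.7 kcal/mol and the hydroxymethyl member's by +0.4 kcal/mol; the gap, the hydroxymethyl member's barrier less the cyanomethyl member's, goes from -5.4 kcal/mol to -4.3 kcal/mol: a move of 1.1 kcal/mol. With 549 pairs of 402 reactions of this class counted, a gap moves by 0.3 kcal/mol in the median where a barrier moves by 0.8 kcal/mol (sizes alone), and by 0.7 kcal/mol or less in eight pairs of ten; counted over the 388 pairs whose gap is called in the gas phase: the same order in the conductor-like model of toluene in 357, the other order in none, too close to call in 31; the count holds this pair too. Should a further pair of this class come up, carry the gap over from the gas phase to the conductor-like model of toluene unchanged and allow 0.7 kcal/mol, which covers eight cases of ten; against a gap's 0.3 kcal/mol, a barrier's own median move is 0.8 kcal/mol: twice as much or more; none of these numbers says how accurate the continuum model is. The gap of this pair moves by 1.1 kcal/mol, which lies beyond the 0.7 kcal/mol of eight in ten; the order of the two holds, with the hydroxymethyl member the lower in the gas phase as in the conductor-like model of toluene.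

How often such an estimate holds was counted on some computed cases of the class; for further cases it may hold less often.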